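`[CH:8]#[N+:4][CH2-:2].C/[CH:1]=[CH:3]/C(F)(F)F>>C[C@H:1]1[CH:8]=[N:4][CH2:2][C@@H:3]1C(F)(F)F`

`[CH:8]#[N+:4][CH2-:2].C/[CH:1]=[CH:3]/C>>C[C@@H:1]1[CH:8]=[N:4][CH2:2][C@H:3]1C`

The two reactions shown share their class: either one, taken from left to right as drawn, is a 1,3-dipolar cycloaddition of a nitrile ylide to an alkene.

One group is changed: the trifluoromethyl member has a trifluoromethyl group on C3 where the methyl member has a methyl group. The left-hand side of each member holds two molecules. One is the nitrile ylide, shared by both members: C8 carries one hydrogen and a triple bond to N4, which has a formal positive charge and is bonded to C2, a methylene end with a formal negative charge. The other is the alkene, with its double bond between C1 and C3. The right-hand side holds one molecule, a five-membered ring with no formal charges. Read around that ring, the atoms run C1, C8, N4, C2, C3. Two bonds are new on the right: C8-C1 forms and C2-C3 forms. The C1-C3 double bond drops to a single bond, and the carbon-nitrogen triple bond of the ylide is a carbon-nitrogen double bond in the ring. The changed group sits directly on C3 on both sides, an atom whose bonds change: an alkene carbon on the left, a ring carbon bonded to C1 and C2 on the right.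

For both members the reaction energy is taken between the separate, relaxed molecules of the two sides, right-hand side less left-hand side; the same structures, those optimised in the gas phase, are used in both media; a difference of 1.0 kcal/mol or less is too close to call; above that, the lower reaction energy is the more negative or less positive one; neither the kind of energy nor the level changes: each number is an electronic reaction energy at B3LYP-D3(BJ)/def2-SVP.

In the gas phase, -72.2 kcal/mol is computed as the reaction energy of the trifluoromethyl member, -68.7 kcal/mol as that of the methyl member; the difference comes to 3.5 kcal/mol, and the lower value belongs to the trifluoromethyl member.

In a conductor-like polarizable continuum model of acetonitrile the reaction energy of the trifluoromethyl member is -71.5 kcal/mol and that of the methyl member -68.4 kcal/mol, so that the trifluoromethyl member lies 3.1 kcal/mol lower.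

The methyl member's reaction energy less the trifluoromethyl member's equals the energy of an exchange on paper, in which the methyl member's reaction runs forwards and the trifluoromethyl member's backwards.

Between the gas phase and the conductor-like model of acetonitrile the shifts in reaction energy are +0.7 kcal/mol for the trifluoromethyl member, +0.3 kcal/mol for the methyl member; with its sign, the difference is +3.5 kcal/mol before and +3.1 kcal/mol after the change, 0.4 kcal/mol apart.

For 328 counted pairs from 315 reactions of the class, 0.4 kcal/mol is the median size of a difference's change, 0.5 kcal/mol that of a reaction energy's shift; in eight pairs out of ten the change is 0.7 kcal/mol or less; for the 225 pairs that can be ranked in the gas phase, the ranking in the conductor-like model of acetonitrile is the same in 216, reversed in none and too close to call in 9; the pairs counted for the class include this pair.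

Looking ahead to the next pair of this class, the difference in the gas phase is kept as the estimate in the conductor-like model of acetonitrile, with 0.7 kcal/mol either way covering eight cases out of ten; in 216 of the 225 ranked pairs the lower member stays the same; one reaction energy alone shifts by 0.5 kcal/mol in the median, more than the 0.4 kcal/mol of a difference but short of double; the accuracy of the continuum model is not what these counts test.

This pair: a change of 0.4 kcal/mol in the difference, within the 0.7 kcal/mol that covers eight pairs in ten; the ranking is the same both times: the trifluoromethyl member lies lower in the gas phase and in the conductor-like model of acetonitrile.

How often such an estimate holds was counted on some computed cases of the class; for further cases it may hold less often.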